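Question: how high is the barrier of the step `c1c(ccc(F)c1)N1CC[N:1]([C@@H](CCn2c(=O)oc3ncccc23)C)CC1.C[CH2:3][Br:2]>>c12cccnc2oc(=O)n1CC[C@H]([N+:1]1(CCN(c2ccc(F)cc2)CC1)[CH2:3]C)C.[Br-:2]`, and how long are the two changing bonds at the transition state?

The forecaster could see the structures, the bonds that change, the level and the medium. It could see no number of the calculation. The drawing shows a halide displacement at carbon by a tertiary amine. In the substrate N1 is a ring nitrogen bonded to three carbons, one of them the branched carbon of the side chain. In the bromoethane C3 is the methylene carbon bonded to Br2. N1-C3 forms and C3-Br2 breaks, and in the products N1 carries a formal positive charge and Br2 is bromide.

The forecaster reasoned that two neutral molecules would develop separated charges here. That should make the transition state high in energy and late. The forecaster judged bromide a good leaving group and the amine a fairly strong nucleophile, and it reasoned that both would lower the barrier. The forecaster thought that the branched carbon on N1 and the methyl group on C3 would add to the barrier. It reasoned that the polar fused ring unit and the aryl ring would give some of that back. The forecaster expected C3-Br2 to be stretched well beyond its normal length. The forecaster expected N1-C3 to be fairly advanced but clearly longer than a finished bond, and it thought that the groups around N1 would keep that bond a little long.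

Energies and geometries were taken from the neural network potential OrbMol v2. Throughout, the scale is gas-phase electronic energy, from the separated molecules, unless said otherwise.

The calculation assigns this step a 25.3 kcal/mol barrier. The blind forecast of 23.0 kcal/mol for the barrier came out 2.3 kcal/mol too low. A single starting conformer stands behind the barrier.

Wiberg bond orders and charges are from GFN2-xTB. The optimised saddle point shows a bond order of 0.36 for N1-C3 at the transition state, beside a bond order of 0.51 for C3-Br2.

Now the two lengths, with the leaving bromine as the opening item. Here the computation gives C3-Br2 measuring 1.95 Å at the path's start, and then C3-Br2 measuring 2.57 Å in the transition structure. The guess of 2.58 Å for C3-Br2 ended up 0.01 Å too long.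

On the nitrogen side the computed structures show N1-C3 of length 1.53 Å at the product end of the path, and then N1-C3 measuring 1.99 Å at the transition state. The forecast of 2.05 Å for N1-C3 was 0.06 Å too long. The potential approximates ωB97M-V/def2-TZVPD.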